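Bonds to make and break in `CC[CH:7]=[N+:6]=[N-:4].C[C:5](C)=[N:3]CC#N>>CC[C@@H:7]1[N:6]=[N:4][N:3](CC#N)[C:5]1(C)C`, by label. The step drawn here, read from left to right, is a 1,3-dipolar cycloaddition of a diazo compound to an imine.

Two bonds form: C7-C5 and N4-N3. Nothing breaks outright. C7-N6 drops to a single bond, and C5-N3 drops to a single bond, with each pair of atoms still joined. N6-N4 is drawn as a double bond on both sides of the arrow.

Left partner, the diazo compound: a chain of three reacting atoms, C7, N6 and N4. C7 carries an ethyl group and one hydrogen and is double-bonded to N6. N6 carries the formal plus charge. N4 sits at the end of the chain and carries the formal minus charge. The molecule as a whole is neutral.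

Right partner, the imine: two reacting atoms, C5 and N3, joined by a double bond. C5 carries two methyl groups. N3 carries a methylene group, and that methylene carries the cyano group. The cyano group has no labelled atom and stays as drawn, as do the ethyl and methyl groups.

The pairing is carbon to carbon and nitrogen to nitrogen: C7 of the diazo compound goes to C5 of the imine, and N4 goes to N3. N6 gets no new partner.

New in the product is a five-membered ring of two carbons and three nitrogens, with no formal charges left. C7 now bears the ethyl group, its hydrogen, N6 and C5, and is drawn with one defined configuration. C5 bears its two methyl groups, C7 and N3. N3 has three single bonds, to C5, N4 and the methylene group.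

In this class two molecules meet at the saddle point; level, geometries and harmonic frequencies: B3LYP-D3(BJ)/def2-SVP; ideal gases, 298.15 K, 1 atm each; barriers count from the separated molecules.

From electronic to Gibbs free energy a barrier adds three changes: zero-point energy, thermal enthalpy, and entropy times minus the temperature.

In electronic energy 11.7 kcal/mol, in free energy 28.7 kcal/mol: this reaction's correction comes to +17.0 kcal/mol.

The entropy term alone comes to +16.0 kcal/mol: at the saddle point two molecules move as one unit, and free motion has turned into vibration.

Four in five of 54 counted reactions of the class show a correction from +13.8 kcal/mol to +15.8 kcal/mol, median +14.7 kcal/mol; here it lies over that range.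

For a further reaction of the class: its electronic barrier plus 14.7 kcal/mol, margin 1.1 kcal/mol: enough in at least four of five counted reactions.

Here: 11.7 kcal/mol plus 14.7 kcal/mol makes 26.4 kcal/mol, against 28.7 kcal/mol computed: 2.3 kcal/mol apart, outside the margin.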